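`C[C:3]1=[C:6](C)[C@H:9](c2ccco2)[C:2]1=O`

C2-C9 breaks, and no bond forms between atoms that were unconnected in the reactant. C2-C3 rises to a double bond, C6-C9 rises to a double bond, and C3-C6 drops to a single bond.

The reactant, `CC1=C(C)[C@H](c2ccco2)C1=O`, is a four-membered carbocyclic ketone with one double bond in the ring. Going round that ring with labels, `C[C:3]1=[C:6](C)[C@H:9](c2ccco2)[C:2]1=O`, C2 is the carbonyl carbon and is bonded to C3 and C9. C3 carries a methyl group and is doubly bonded to C6, which carries a methyl group of its own. C9 is the saturated ring atom: it carries a hydrogen and a furan ring, attached through the furan carbon next to the furan oxygen, and it is drawn as a stereocentre of defined configuration. The bond that breaks therefore lies between the carbonyl carbon and the ring atom that bears the furan.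

The product, `CC(=C=O)/C(C)=C/c1ccco1`, is an open chain, labelled `C[C:3](/[C:6](C)=[CH:9]/c1ccco1)=[C:2]=O`, in which the four former ring carbons run in the order C2, C3, C6, C9. C2 stands at one end of this chain and keeps its oxygen, with double bonds to that oxygen and to C3. C3 keeps its methyl group and links C2 to C6. C6 also keeps its methyl group. C9 stands at the other end of the chain, with its hydrogen and its furan ring still attached, and it is now an alkene carbon, no longer a stereocentre. As drawn, the furan ring and C3 lie trans to each other across the C6-C9 double bond. The furan ring itself is drawn the same on both sides of the reaction.

For this reaction's class there is a card, counted over 59 reactions that we computed ourselves; as drawn, each is an electrocyclic ring opening of a cyclobutenone to a vinylketene, and each has a path that joins its two ends; all of them have an aryl or hetaryl group as their varied group. Energies are electronic energies at ωB97M-V/def2-TZVP//B3LYP-D3(BJ)/def2-SVP in the gas phase; a barrier counts from the minimum at the reactant end of the path. The card's barriers have a median of 29.2 kcal/mol; eight of ten lie between 24.1 kcal/mol and 37.2 kcal/mol. The card's test on itself: each member is left out in turn and given the median of the others; the mean absolute error is 4.5 kcal/mol, and 20% of the estimates lie within two kcal/mol. This reaction's own estimate, made without it, is 29.2 kcal/mol. Its calculated barrier is 26.6 kcal/mol. Against the card's middle eight tenths this barrier lies inside the span. The estimate came out 2.6 kcal/mol too high, a miss smaller than the card's mean error of 4.5 kcal/mol. At the saddle point, C2-C9: between 2.11 Å and 2.17 Å in eight of ten of the card's reactions, 2.13 Å by the card's estimate, 2.15 Å in the calculation. As judged by how far its bonds have changed, the saddle point is late.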